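`CC[C:7]1(CC)[N:4]=[N:1][C:2](CC#N)(CC#N)[S:3]1`

Two ethyl groups sit on C7 and two cyanomethyl groups on C2, and these two ring carbons are linked through S3 and also through N4 and N1, a doubly bonded pair, in the five-membered ring of `CC[C:7]1(CC)[N:4]=[N:1][C:2](CC#N)(CC#N)[S:3]1`. The reaction as drawn is `CC[C:7]1(CC)[N:4]=[N:1][C:2](CC#N)(CC#N)[S:3]1>>CC[C:7](CC)=[S+:3][C-:2](CC#N)CC#N.[N:4]#[N:1]`. The step drawn here, read from left to right, is a loss of dinitrogen from a 2,5-dihydro-1,3,4-thiadiazole to a reactive thiocarbonyl ylide, which goes on to a thiirane in the Barton-Kellogg olefination.

Set the two sides against each other: C7-N4 breaks, N1-C2 breaks, and N4 and N1 leave as `[N:4]#[N:1]`. N4-N1 rises to a triple bond, and C7-S3 rises to a double bond. C7 and C2 carry different groups, and a drawing gives no lengths. What, then, has to be known about the two breaking bonds?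

Start with their lengths. The reactant has C7-N4 measuring 1.47 Å at the reactant end of the path and N1-C2 measuring 1.48 Å. The optimised saddle point has 2.03 Å for C7-N4 and 2.10 Å for N1-C2 at the transition state.

Length alone leaves open how much bonding remains, and that needs a second measure. By bond order is meant the Wiberg bond order in the IAO basis, by charge the IAO charge, at B3LYP-D3(BJ)/def2-SVP. The saddle point carries a bond order of 0.42 for C7-N4 at the transition state and a bond order of 0.40 for N1-C2. Against the whole change, C7-N4 stands at 57% of its change in bond order, and N1-C2 stands at 59% of its change in bond order. At the transition state, N1-C2 and C7-N4 are about equally far along.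

What of the bonds to sulfur, both drawn single in the ring? The calculation assigns a bond order of 1.15 for C7-S3 at the transition state and a bond order of 1.16 for C2-S3.

The product is drawn with a negative charge on C2. Does charge gather on that atom by the saddle point? The reactant has C2 with a charge of 0.04 e at the reactant end of the path, and the saddle point has C2 with a charge of -0.13 e at the transition state.

Where between the two ends does this structure stand, and does the path pause on the way? The transition state is central, and the path has a single stage.

How high is the climb, and where does the step end? Here the level is ωB97M-V/def2-TZVP//B3LYP-D3(BJ)/def2-SVP in the gas phase, energies are told in free energy (low modes after Grimme, 1 atm) and a barrier is measured from the minimum at the reactant end of the path, save where something else is named. The calculation puts the climb at a 33.6 kcal/mol barrier above the minimum at the reactant end of the path, in free energy (low modes after Grimme, 1 atm) at ωB97M-V/def2-TZVP//B3LYP-D3(BJ)/def2-SVP in the gas phase. For the end of the step, it finds a reaction energy of 5.9 kcal/mol between the minima at the two ends of the path, in free energy (low modes after Grimme, 1 atm) at ωB97M-V/def2-TZVP//B3LYP-D3(BJ)/def2-SVP in the gas phase.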